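In `CC(C)C[C:8](=[O:9])[N:3](C)[SiH:5](C)C>>CC(C)C/[C:8]([O:9][SiH:5](C)C)=[N:3]\C` the bond to be made is Si5-O9 and the bond to be broken is Si5-N3. As drawn, from left to right, this step is a 1,3-shift of a silyl group from nitrogen to oxygen. The reactant `CC(C)C[C:8](=[O:9])[N:3](C)[SiH:5](C)C` is an amide: the carbonyl carbon C8 carries the doubly bonded oxygen O9, the nitrogen N3 and an isobutyl group, attached through its methylene end. N3 has three single bonds, to C8, to a methyl group and to the silicon Si5, and it bears no hydrogen. Si5 bears one hydrogen and two methyl groups in addition to N3. Both N3 and O9 are attached to C8, and the silyl group passes from the one to the other. The product `C/[N:3]=[C:8](\CC(C)C)[O:9][SiH:5](C)C` is a silyl imidate. In it, C8-O9 drops to a single bond and N3-C8 rises to a double bond. O9 now bears the silyl group, and N3 bears the methyl group as its one substituent beside C8. Neither side carries a formal charge. The geometries come from B3LYP-D3(BJ)/def2-SVP; the barriers, electronic energies in the gas phase, count from the reactant at its lowest located minimum. At B3LYP-D3(BJ)/def2-SVP this step's barrier is 16.1 kcal/mol, at B3LYP-D3(BJ)/def2-TZVP 15.4 kcal/mol: a move by -0.7 kcal/mol. Over 185 steps of the class, computed alike, that change has a median of -0.5 kcal/mol; its middle eight tenths run from -0.9 kcal/mol to -0.2 kcal/mol: this step lies inside that span. For a next step of this class computed alike, add the class's median to its barrier at B3LYP-D3(BJ)/def2-SVP and allow 0.4 kcal/mol either way for the barrier at B3LYP-D3(BJ)/def2-TZVP: in the class itself that held for eight of ten or more of the steps. Taken as it is, this step's barrier at B3LYP-D3(BJ)/def2-SVP misses the one at B3LYP-D3(BJ)/def2-TZVP by 0.7 kcal/mol; once the median is added the distance is 0.2 kcal/mol (the sum: 15.6 kcal/mol): within the allowance. This step belongs to the 185 steps counted.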